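The forecaster saw the structures and the bonds that change, and it saw no number of the calculation. The reaction as drawn is `C1CN(C(OC)=O)c2c(cccc2)N1C(=O)[CH:1]=[CH2:9].C[N:4]([CH2:7])C>>[CH2:7]([CH2:9][CH:1]C(N1CCN(C(=O)OC)c2ccccc12)=O)[N:4](C)C`. The drawing shows an attack of a carbon radical at the methylene end of an alkene that bears a carbonyl group. The substrate has a six-membered ring fused to a benzene ring, with both ring nitrogens bonded to the benzene ring; one bears the carbonyl group attached to C1, and the other bears a carbamate group. In the radical partner, C7 carries the unpaired electron and is bonded to N4. C9-C7 forms and C9-C1 falls to a single bond, and the unpaired electron stands on C1 in the product.

The forecaster reasoned that the lone pair on N4 would donate into the singly occupied orbital at C7 and make the radical strongly nucleophilic. It reasoned that the conjugated carbonyl group would make the alkene an electron-poor acceptor. The forecaster expected attack at C9 to give a stabilised alpha-carbonyl radical, and it judged that polar and enthalpic factors would both favour the step. The forecaster argued that the amide would be a somewhat weaker acceptor than an ester or nitrile. It reasoned that the lone pair of the ring nitrogen would be partly drawn into the arene and that the alkene would remain reasonably activated. The forecaster assumed that charge transfer from the radical to the alkene would lower the barrier noticeably. It expected the barrier to include the loss of weak attractive contacts between the partners and a small entropy penalty, which would put the free energy barrier slightly above the electronic one. The forecaster reasoned that a strongly exothermic step with a nucleophilic radical would have an early transition state, with C9-C7 on the long side for such a state.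

Gas-phase free energy (low modes after Grimme, at 298 K and 1 atm) is meant, counted from the complex of the two partners. The source of both energies and geometries is a neural network potential, OrbMol v2.

The computation shows a 3.0 kcal/mol barrier. The blind guess of 6.0 kcal/mol for the barrier ended up 3.0 kcal/mol too high. The step comes with a reaction energy that comes to -15.8 kcal/mol between the two end minima. A single arrangement and conformer of the partners was followed, and a lower one may exist.

The alkene bond of the substrate shows C9-C1 of length 1.33 Å at the path's start, a C9-C1 distance of 1.35 Å at the transition state and a C9-C1 distance of 1.47 Å at the path's product end. In the radical partner, the bond to nitrogen shows N4-C7 of length 1.37 Å at the reactant end of the path, an N4-C7 distance of 1.36 Å in the transition state and an N4-C7 distance of 1.45 Å at the path's product end. The remaining bond, between the two partners, has C9-C7 of length 1.56 Å at the path's end and a C9-C7 distance of 2.44 Å at the saddle point. The forecast of 2.38 Å for C9-C7 proved 0.06 Å too short. The potential approximates ωB97M-V/def2-TZVPD.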